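`C/[N:4]=[CH:5]/[CH:7]=[C:2](/c1cccc([N+](=O)[O-])c1)[O:3][C:8](C)=O`

N4-C8 has to be made and O3-C8 has to be broken in `C/[N:4]=[CH:5]/[CH:7]=[C:2](/c1cccc([N+](=O)[O-])c1)[O:3][C:8](C)=O>>C[N:4](/[CH:5]=[CH:7]\[C:2](c1cccc([N+](=O)[O-])c1)=[O:3])[C:8](C)=O`. As drawn, from left to right, this step is a 1,5-shift of an acyl group from oxygen to nitrogen. Note to self, reading the reactant along its chain: N4 carries a methyl group and is double-bonded to C5, an imine carbon with one hydrogen. C5 is singly bonded to C7, also a carbon with one hydrogen, and C7 is double-bonded to C2. The chain N4, C5, C7, C2 therefore runs double, single, double. C2 carries two substituents: O3 and a benzene ring with a nitro group meta to C2. O3 is an enol oxygen and bears the acetyl group through C8. C8 holds a methyl group and its own carbonyl oxygen, and neither of those bonds is on the list of changes. As drawn, O3 and C5 stand on the same side of the C7-C2 double bond, and the methyl group on N4 stands opposite C7 across the N4-C5 double bond. Besides the bond made and the bond broken, four bonds change order: C5-C7 rises to a double bond, C2-O3 rises to a double bond, N4-C5 drops to a single bond, and C7-C2 drops to a single bond. What is new in the product: C2 is now an aryl ketone carbon, N4 is an amide nitrogen bearing the methyl group, the acetyl group and C5, and the new C5-C7 double bond is drawn with N4 and C2 on the same side. On geometries from B3LYP-D3(BJ)/def2-SVP throughout: electronic energies in the gas phase, with barriers from the reactant at its lowest located minimum. From B3LYP/def2-SVP to B3LYP-D3(BJ)/def2-SVP this step's barrier goes from 9.3 kcal/mol to 7.5 kcal/mol: by -1.8 kcal/mol. That move has a median of -2.5 kcal/mol in its class (96 steps computed alike) and runs from -4.8 kcal/mol to -0.6 kcal/mol in eight of ten: this step lies inside that span. Add the class's median to a barrier at B3LYP/def2-SVP: in eight of ten or more of these steps the sum lay within 2.3 kcal/mol of the barrier at B3LYP-D3(BJ)/def2-SVP; on a next step of the class allow for as much. For this step the sum is 6.8 kcal/mol and the barrier at B3LYP-D3(BJ)/def2-SVP 7.5 kcal/mol: 0.7 kcal/mol apart, within the allowance; taken as it is, the barrier at B3LYP/def2-SVP misses that at B3LYP-D3(BJ)/def2-SVP by 1.8 kcal/mol; this step is itself among the 96 steps counted.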